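At the reactant end of the path, before any bond has started to change, the molecule is `C[C:3](=[O:4])[N:2](c1ccc(Br)cc1)[SiH3:8]`. What kind of molecule is this? It is an amide of acetic acid whose nitrogen, N2, holds no hydrogen. N2 has three neighbours: the carbonyl carbon C3, the silicon Si8 and a carbon of a phenyl ring. That ring carries a bromine para to N2. C3 bears a methyl group and is doubly bonded to the oxygen O4. Si8 bears three hydrogens and N2. This is the silyl group. O4 has C3 as its sole neighbour.

What stands at the other end of the path? The molecule there is `C/[C:3]([O:4][SiH3:8])=[N:2]\c1ccc(Br)cc1`. It holds the same atoms in a new arrangement, a silyl imidate: Si8 is bonded to O4, O4 is singly bonded to C3, and C3 is doubly bonded to N2. N2 has two neighbours here, C3 and the phenyl ring. Neither end carries a formal charge.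

As drawn, from left to right, this step is a 1,3-shift of a silyl group from nitrogen to oxygen.

Which bonds change on the way? Si8-O4 forms and Si8-N2 breaks: one new bond and one lost, both at silicon. N2-C3 rises to a double bond. C3-O4 drops to a single bond. These four bonds are the whole of the change as drawn, and every other bond of the molecule stands in both structures.

Which atoms are the reacting ones, and how are they linked? They are Si8, N2, C3 and O4. N2, C3 and O4 form a chain with C3 at its centre, and that chain is present in both structures. Si8 is attached to the nitrogen end of the chain in the reactant and to the oxygen end in the product.

What does the step carry at these atoms beyond the silyl group itself? On C3 there is the methyl group, in both structures. On N2 there is the bromophenyl group, in both structures, with the bromine on the ring carbon para to the one bonded to N2. On Si8 there are the three hydrogens, and they stay there. O4 bears no substituent of its own at either end. So the nitrogen end of the chain carries the aryl group, and the oxygen end carries none.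

At B3LYP-D3(BJ)/def2-SVP in the gas phase: electronic energies, counted from the minimum at the reactant end of the path; a bond's progress is the share made of its change in Wiberg bond order between the path's two ends.

12.2 kcal/mol up to the saddle point, +2.5 kcal/mol from end to end of the path.

The saddle point in numbers: Si8-O4 1.94 Å (bond order 0.45) and Si8-N2 2.04 Å (bond order 0.46).

52%: so far, on the mean, the two forming and breaking bonds have come at the saddle point; over 120 steps of the class, computed alike, the median is 51%, and the middle eight tenths run from 48% to 55%: this step lies inside that span.

Of these steps the half with a reaction energy of +4.6 kcal/mol or under has its saddle points at a median of 49%, the other half at 52%: 3 points apart, the less uphill half the less far along, but step by step the tie is weak (a correlation of +0.49 between reaction energy and progress; under +0.50): in this class the two halves do not part clearly; this step is of the less uphill half.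

Three classes computed alike, in the order of their median reaction energies, each with that median and with the median of how far the bonds have come at its saddle points: 75 steps of the kind a hydroboration of an alkyne by a free monomeric borane, boron and hydrogen adding to one side over four centres: -48.8 kcal/mol, 28%; 127 steps of the kind a [3,3]-sigmatropic rearrangement of an allylic imidate to an amide (the Overman type): -20.0 kcal/mol, 45%; this step's own class, 120 steps: +4.6 kcal/mol, 51%.

In this step's class the bonds have come within 4 points of the class's median in eight of ten or more of the steps: so much to allow for on a next step of the class.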